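`C/[CH:8]=[CH:5]/[CH:9]=[CH:7]/Cl.CC(C)OC[CH:4]=[O:3]`

We start from the ring of six atoms at the saddle point, C8, C5, C9, C7, O3 and C4, and we write the step beside it: `C/[CH:8]=[CH:5]/[CH:9]=[CH:7]/Cl.CC(C)OC[CH:4]=[O:3]>>CC(C)OC[C@H:4]1[C@@H:8](C)[CH:5]=[CH:9][C@@H:7](Cl)[O:3]1`. The step drawn here, read from left to right, is a hetero-Diels-Alder reaction of a diene with a heterodienophile. Let us read the drawing slowly. On the diene, C8 carries the methyl group and C7 carries the chlorine. On the other partner, O3 is the carbonyl oxygen and C4 carries the isopropoxymethyl group. Two bonds form, C8-C4 and C7-O3. C4-O3 drops to a single bond, C8-C5 and C9-C7 each drop to a single bond, and C5-C9 rises to a double bond. This saddle point is endo.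

We found the saddle point and the minima on both sides by optimising at B3LYP-D3(BJ)/def2-SVP, and each other level we discuss today is a single point on those geometries. So we have two questions for the board. How high is the barrier at the level of the geometries, and what does each other level give for the barrier and the reaction energy?

Unless something else is named, an energy here is an electronic energy at B3LYP-D3(BJ)/def2-SVP in the gas phase and a barrier is counted from the separated molecules. The saddle point comes out with a 17.6 kcal/mol barrier above the separated molecules, in electronic energy at B3LYP-D3(BJ)/def2-SVP in the gas phase. For the whole step, the calculation has a -30.4 kcal/mol reaction energy between the separate, relaxed molecules of the two sides, in electronic energy at B3LYP-D3(BJ)/def2-SVP in the gas phase.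

Now we write a second line on the board, for B3LYP/def2-SVP, which keeps the basis set of the geometry's level. The saddle point now carries a 27.5 kcal/mol barrier above the separated molecules, in electronic energy at B3LYP/def2-SVP//B3LYP-D3(BJ)/def2-SVP in the gas phase. From B3LYP-D3(BJ)/def2-SVP to B3LYP/def2-SVP//B3LYP-D3(BJ)/def2-SVP the barrier, counted from the separated molecules, rises by 9.9 kcal/mol; both barriers are in electronic energy in the gas phase. Across the whole step we read a -20.6 kcal/mol reaction energy between the separate, relaxed molecules of the two sides, in electronic energy at B3LYP/def2-SVP//B3LYP-D3(BJ)/def2-SVP in the gas phase.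

The third line belongs to ωB97M-V/def2-TZVP, where the functional and the basis set are both new. On the same saddle point we now have a 22.6 kcal/mol barrier above the separated molecules, in electronic energy at ωB97M-V/def2-TZVP//B3LYP-D3(BJ)/def2-SVP in the gas phase. From B3LYP-D3(BJ)/def2-SVP to ωB97M-V/def2-TZVP//B3LYP-D3(BJ)/def2-SVP the barrier, counted from the separated molecules, rises by 5.0 kcal/mol; both barriers are in electronic energy in the gas phase. For the whole step, we write down a -29.7 kcal/mol reaction energy between the separate, relaxed molecules of the two sides, in electronic energy at ωB97M-V/def2-TZVP//B3LYP-D3(BJ)/def2-SVP in the gas phase.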